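Let us start with what is drawn. The reactant `CC1(C)[N:8](C)[CH2:6]1` is a three-membered ring made of one nitrogen and two carbons. N8 carries a methyl group. C6 is the methylene carbon of the ring and is bonded directly to N8. The third ring atom is a quaternary carbon with two methyl groups, and it is bonded to both C6 and N8. H6 is one of the hydrogens on C6.

In the product `CC1(C)[NH+:8](C)[CH-:6]1` the ring is still there. The former H6 now stands on N8, which has four substituents and a formal positive charge, and C6 is left with one hydrogen and a formal negative charge. Two bonds are involved. C6-H6 breaks. N8-H6 forms. C6 and N8 are neighbours, so the reacting atoms C6, H6 and N8 make up a ring of three atoms at the transition state.

What would one expect from the drawing alone? The forecaster reasoned that the hydrogen has to cross between two atoms already bonded to each other, with no outside acid or base to carry it, so the passage should be costly. It reasoned that the product separates charge with nothing at hand to spread the negative charge on C6, so the product should lie high above the reactant. On that ground the forecaster expected a transition state that looks like the product. The forecaster thought that the stretching of the bond from carbon to hydrogen would come first, and that the bond from nitrogen to hydrogen would tighten only once the hydrogen had bridged across. The forecaster pictured one transition state with no intermediate, so the path should be a single continuous event.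

Now we walk along the path, and we need two conventions on the board. On the energies, barriers are counted from the minimum at the reactant end of the path; unless something else is named they are given in electronic energy, in the gas phase, at B3LYP-D3(BJ)/def2-SVP. On the bonds, the bond orders are of Wiberg's kind, in the IAO basis.

We look at H6 on the way up and ask how it stands between its two partners: 22% into the stretch of the path in which the bonds change, the electronic energy at B3LYP-D3(BJ)/def2-SVP in the gas phase stands at 57.2 kcal/mol above the minimum at the reactant end of the path; N8-H6 is 1.43 Å long (bond order 0.17), C6-H6 is 1.17 Å long (0.75).

Where does the top of the climb lie? The calculation gives a barrier of 68.0 kcal/mol in electronic energy above the minimum at the reactant end of the path at B3LYP-D3(BJ)/def2-SVP in the gas phase. On the same geometries it gives a barrier of 66.7 kcal/mol in electronic energy above the minimum at the reactant end of the path at ωB97M-V/def2-TZVP//B3LYP-D3(BJ)/def2-SVP in the gas phase. On the height, the blind forecast of 70.0 kcal/mol for the barrier in electronic energy above the minimum at the reactant end of the path at B3LYP-D3(BJ)/def2-SVP in the gas phase came out 2.0 kcal/mol too high, which counts as a hit.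

Next we go past the top and look at the same two distances again, with H6 on the nitrogen side: 72% into the stretch of the path in which the bonds change, the electronic energy at B3LYP-D3(BJ)/def2-SVP in the gas phase stands at 66.1 kcal/mol above the minimum at the reactant end of the path; N8-H6 is 1.05 Å long (bond order 0.72), C6-H6 is 1.60 Å long (0.16).

That leaves three questions about the course of the path. On the place of the transition state, the blind forecast that the transition state would be late holds: judged by how far the bond changes have come, the transition state is late. On the number of events along the way, the forecast that the path would run in one stage holds: the path runs in one stage. On the sequence of the two bonds, the forecast that C6-H6 would change before N8-H6 along the path stays open: the calculation does not settle it.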